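`C[CH2:3]C.C/[C:4]([O-])=[CH:6]/[O+:5]=[CH2:9]`

Two methyl groups sit on C3 of `C[CH2:3]C`, and H3 sits there too. In `C/[C:4]([O-])=[CH:6]/[O+:5]=[CH2:9]`, C4 carries a methyl group and the negatively charged oxygen, C6 stands next to C4 and holds O5, and the positively charged O5 is double-bonded to the methylene end C9. The product as drawn is `C[C:4](=O)[CH2:6][O:5][CH2:9][CH:3](C)C`.

What has to change to get from one side to the other? Comparing the drawings, C3-H3 breaks, C6-H3 forms and C3-C9 forms. C6-C4 drops to a single bond, C9-O5 drops to a single bond, and the bond from C4 to its oxygen rises to a double bond. Those drawings name the bonds and give no energy. For an energy, a saddle point has to be found at some level. Here the saddle point and the minima on both sides were optimised at B3LYP-D3(BJ)/def2-SVP, in the gas phase, and each further level named below is a single point on those structures.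

Two questions are open. How high does the saddle point stand, and how far does that number depend on the level used to count it? One convention has to be fixed before any answer: unless something else is named, an energy here is an electronic energy at B3LYP-D3(BJ)/def2-SVP in the gas phase, and a barrier is counted from the separated molecules. The step then costs a 31.6 kcal/mol barrier in electronic energy above the separated molecules at B3LYP-D3(BJ)/def2-SVP in the gas phase.

What happens to that number when the energy alone is counted anew? A single point on the same structures brings a 32.1 kcal/mol barrier in electronic energy above the separated molecules at M06-2X/def2-TZVP//B3LYP-D3(BJ)/def2-SVP in the gas phase. In electronic energy in the gas phase, the change from B3LYP-D3(BJ)/def2-SVP to M06-2X/def2-TZVP//B3LYP-D3(BJ)/def2-SVP moves the barrier, counted from the separated molecules, by 0.5 kcal/mol, which counts as about the same.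

One test on a second level remains to be asked for. Its single point yields a 30.7 kcal/mol barrier in electronic energy above the separated molecules at ωB97M-V/def2-TZVP//B3LYP-D3(BJ)/def2-SVP in the gas phase. In electronic energy in the gas phase, the change from B3LYP-D3(BJ)/def2-SVP to ωB97M-V/def2-TZVP//B3LYP-D3(BJ)/def2-SVP moves the barrier, counted from the separated molecules, by 0.9 kcal/mol, which counts as about the same.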